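What does swapping the trifluoromethoxy group for a 4-pyridyl ring do to the barrier of this hydrogen transfer?

Look first at what sits on the reacting atoms in `[BH3-:2][NH3+:3].CC(C)(OC(F)(F)F)[CH:5]=[O:6]>>[BH2:2][NH2:3].CC(C)(OC(F)(F)F)[CH2:5][OH:6]`. B2 holds H2 and N3 holds H3, while C5 is the aldehyde carbon, double-bonded to O6. H2 moves from B2 to C5, and H3 moves from N3 to O6. The neighbour of C5 is a quaternary carbon with two methyl groups, and that carbon bears the trifluoromethoxy group in `CC(C)(C=O)OC(F)(F)F` and the 4-pyridyl ring in `CC(C)(C=O)c1ccncc1`.

The forecaster reasoned that the quaternary carbon would insulate the carbonyl from both groups, so that only an inductive effect would reach it. The forecaster expected delivery of H2 to C5 to dominate the barrier. A more electron-poor C5 should then give a lower barrier. The oxygen of the trifluoromethoxy group should pull density from the carbonyl through a short path, while the 4-pyridyl ring should act more mildly through a path that the forecaster mistakenly took to have one more saturated bond, though both groups are bonded directly to the same carbon. The forecaster expected the trifluoromethoxy member to have the lower barrier, and it guessed how wide the gap would be.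

First the footing for the energies: energies are given in electronic energy at ωB97M-V/def2-TZVP//B3LYP-D3(BJ)/def2-SVP in the gas phase, unless something else is named, and a barrier is counted from the separated molecules. On the ranking of the two members, the blind forecast that the trifluoromethoxy member would have the lower barrier does not hold: the barrier in electronic energy above the separated molecules at ωB97M-V/def2-TZVP//B3LYP-D3(BJ)/def2-SVP in the gas phase for the trifluoromethoxy member, 2.4 kcal/mol, is higher than that for the 4-pyridyl member, 1.2 kcal/mol. The blind forecast of 1.5 kcal/mol for the gap by which the trifluoromethoxy member would lie below the other, both barriers taken in electronic energy above the separated molecules at ωB97M-V/def2-TZVP//B3LYP-D3(BJ)/def2-SVP in the gas phase, came out 2.7 kcal/mol too large. The barrier in electronic energy above the separated molecules at ωB97M-V/def2-TZVP//B3LYP-D3(BJ)/def2-SVP in the gas phase of the 4-pyridyl member lies 1.2 kcal/mol below that of the trifluoromethoxy member.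

Now the transition states, bond by bond. For progress along a bond, the bond orders are of Wiberg's kind, in the IAO basis, at B3LYP-D3(BJ)/def2-SVP. The transition state is early in both members.

The changed group stands on the neighbour of C5. The bond to ask about is H2-C5, the new bond at that carbon. H2-C5 at the transition state of the 4-pyridyl member, 1.38 Å, is shorter than that bond at the transition state of the trifluoromethoxy member, 1.43 Å. Across the carbonyl, at O6, the trifluoromethoxy member has H3-O6 at 1.43 Å at the transition state of the trifluoromethoxy member, and the 4-pyridyl member has H3-O6 at 1.40 Å at the transition state of the 4-pyridyl member.

Now set the H2 transfer beside the H3 transfer. H2-C5 is further along than H3-O6 at the transition state of the trifluoromethoxy member, and at the transition state of the 4-pyridyl member, H2-C5 is further along than H3-O6. Within the H2 transfer, B2-H2 and H2-C5 are about equally far along at the transition state of the trifluoromethoxy member, and B2-H2 and H2-C5 are about equally far along at the transition state of the 4-pyridyl member. Within the H3 transfer, at the transition state of the trifluoromethoxy member, H3-N3 and H3-O6 are about equally far along, and H3-O6 and H3-N3 are about equally far along at the transition state of the 4-pyridyl member. The two members are about the same in the H3-N3 distance, the B2-H2 distance, the mean share of their change in bond order that the four forming and breaking bonds have made and the synchronicity, all at the transition state.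

At the end of the path stand `BN` and the alcohols `CC(C)(CO)OC(F)(F)F` and `CC(C)(CO)c1ccncc1`. The reaction energy in electronic energy between the separate, relaxed molecules of the two sides at ωB97M-V/def2-TZVP//B3LYP-D3(BJ)/def2-SVP in the gas phase for the trifluoromethoxy member, -26.9 kcal/mol, is lower than that for the 4-pyridyl member, -24.6 kcal/mol. Finally, the barrier in electronic energy above the separated molecules at B3LYP-D3(BJ)/def2-SVP in the gas phase for the trifluoromethoxy member, -3.6 kcal/mol, is higher than that for the 4-pyridyl member, -5.0 kcal/mol.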